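`COC(=O)[C:4](C#N)=[N+:5]=[N-:8].C[C:6]#[C:9]C=O`

The ring of atoms in which the bonds change has five members at the saddle point, C4, N5, N8, C6 and C9, and they belong to the reaction `COC(=O)[C:4](C#N)=[N+:5]=[N-:8].C[C:6]#[C:9]C=O>>COC(=O)[C@@:4]1(C#N)[N:5]=[N:8][C:6](C)=[C:9]1C=O`. As drawn, from left to right, this step is a 1,3-dipolar cycloaddition of a diazo compound to an alkyne.

What does each molecule contribute to that ring? The diazo compound `COC(=O)[C:4](C#N)=[N+:5]=[N-:8]` contributes three atoms in a row. C4 carries a methyl ester group and a cyano group, has no hydrogen, and is double-bonded to N5. N5 bears the positive formal charge and is double-bonded to N8, the end atom, which bears the negative formal charge. The alkyne `C[C:6]#[C:9]C=O` contributes two atoms, the triple-bonded pair C6 and C9. C6 carries a methyl group, and C9 carries a formyl group.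

Which atoms of the two molecules join? Two bonds form in the same step, and each links one end of the three-atom chain to one alkyne carbon. C4-C9 forms between the carbon of the diazo compound and the alkyne carbon with the formyl group. N8-C6 forms between the end nitrogen and the alkyne carbon with the methyl group.

What becomes of the multiple bonds already present? C4-N5 drops to a single bond. C6-C9, triple in the alkyne, is a double bond in the product. The ester, cyano, methyl and formyl groups are unchanged as drawn.

What is new in the product? `COC(=O)[C@@:4]1(C#N)[N:5]=[N:8][C:6](C)=[C:9]1C=O` is a single molecule with a ring, closed by C4-C9 and N8-C6. C4 now bears the ester group, the cyano group, N5 and C9, and is drawn with a defined configuration. N5 and N8 are joined by a double bond and carry no formal charge. C6 bears the methyl group and N8, and C9 bears the formyl group and C4.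

Both barriers count from the separated molecules, at B3LYP-D3(BJ)/def2-SVP, with geometries and harmonic frequencies of that level, as ideal gases at 298.15 K and 1 atm each; in this class two molecules meet at the saddle point. Added here are the changes in zero-point energy and thermal enthalpy and the entropy term, which is minus the temperature times the change in entropy. 14.5 kcal/mol in electronic energy, 28.6 kcal/mol in free energy: a correction of +14.1 kcal/mol. By itself the entropy term is +13.8 kcal/mol: two molecules that moved freely are one unit at the saddle point, and that motion is now vibration.

227 reactions counted for the class: a median correction of +12.8 kcal/mol, four in five between +11.6 kcal/mol and +14.4 kcal/mol; here it lies inside that range. What to try on a further reaction of the class: add 12.8 kcal/mol, allow a margin of 1.6 kcal/mol; at least four cases in five stayed inside that. 14.5 kcal/mol plus 12.8 kcal/mol makes 27.3 kcal/mol; computed: 28.6 kcal/mol; the gap, 1.3 kcal/mol, lies inside the margin.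

How often such an estimate holds was counted on some computed cases of the class; for further cases it may hold less often.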